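Which bonds have to be made and broken, between which labelled atoms, to turn the open chain on the left of `C[C:2](/[CH:5]=[C:8](/c1cccc(F)c1)[CH:1]=[CH2:4])=[C:3]=O>>C[C:2]1=[CH:5][C:8](c2cccc(F)c2)=[CH:1][CH2:4][C:3]1=O` into the ring on the right?

One bond has to be made, C3-C4, and it joins the ketene carbon C3 to the methylene end C4 of the vinyl group. The step drawn here, read from left to right, is a six-electron ring closure of a dienylketene to a cyclohexa-2,4-dienone.

No atom leaves in this step, and no pair of bonded atoms comes apart. The left-hand molecule is an open chain of six carbons, running C3, C2, C5, C8, C1, C4, with the oxygen on C3 at one end and the methylene carbon C4 at the other. C3 is the central carbon of the ketene unit, doubly bonded to the oxygen and to C2. The right-hand molecule is a six-membered carbocycle that carries a ketone, a methyl group and a meta-fluorophenyl group.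

With the new bond in place, C3 carries the ring ketone and C4 is a ring methylene. C3-C2 drops to a single bond. C5-C8 drops to a single bond. C1-C4 drops to a single bond. C2-C5 rises to a double bond, and C8-C1 rises to a double bond. At the reacting atoms, C2 bears the methyl group on both sides of the step, and C8 bears the meta-fluorophenyl group. C5 and C1 each bear one hydrogen. C4 bears two hydrogens, and C3 bears none.

Both levels are run on one set of geometries, from B3LYP-D3(BJ)/def2-SVP; a reaction energy is the difference between the minima at the two ends of the path; the energies are electronic, in the gas phase. For this step the calculation gives a reaction energy of -31.5 kcal/mol at M06-2X/def2-TZVP and of -33.5 kcal/mol at ωB97M-V/def2-TZVP; the shift is -2.0 kcal/mol. Within the class, over 67 counted steps, the median shift is -2.0 kcal/mol, with eight of ten between -2.4 kcal/mol and -1.8 kcal/mol; this step is among those counted and lies inside that span. For a further step in this class, its reaction energy at M06-2X/def2-TZVP less 2.0 kcal/mol stands for the one at ωB97M-V/def2-TZVP, give or take 0.4 kcal/mol, as far as that span reaches from the median; that margin is on the change of level alone. On this step -31.5 kcal/mol less 2.0 kcal/mol gives -33.5 kcal/mol, which is the value computed at ωB97M-V/def2-TZVP to the tenth.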